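The bond list for `C[C:1]1(C)[S:2][CH:7]=[CH:9][CH:4]=[C:3]1c1ccncc1>>C[C:1](C)=[C:3](c1ccncc1)/[CH:4]=[CH:9]\[CH:7]=[S:2]` starts at S2-C1, the bond that has to be broken.

As drawn, from left to right, this step is a six-electron ring opening of a 2H-thiopyran, in which the bond from sulfur to the saturated ring carbon breaks, to an open-chain thiocarbonyl compound with a cis middle double bond.

The left-hand molecule is a six-membered ring of one sulfur and five carbons. By label, the ring reads S2, C1, C3, C4, C9, C7 and back to S2. C1 is the saturated ring carbon and carries two methyl groups. C3 carries a pyridine ring, joined through the carbon opposite the pyridine nitrogen. The ring holds two carbon-carbon double bonds, C3-C4 and C9-C7. C4, C9 and C7 each carry one hydrogen, and S2 has two neighbours, C1 and C7.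

The right-hand molecule is an open chain with S2 at one end, bonded to C7 alone, and C1 with its two methyl groups at the other end. C3 is the branch point of the chain, bonded to C1, C4 and the pyridine ring. S2-C1 is lost. S2-C7 rises to a double bond, and this is the thiocarbonyl group of the product. C1-C3 rises to a double bond, and C4-C9 rises to a double bond. C3-C4 drops to a single bond, and C9-C7 drops to a single bond.

Reaction energies are differences between the reactant and the product, each at its lowest located minimum; electronic energies in the gas phase are used throughout; the geometries come from B3LYP-D3(BJ)/def2-SVP and stay the same at both levels.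

At B3LYP-D3(BJ)/def2-SVP this step's reaction energy is 16.0 kcal/mol; at ωB97M-V/def2-TZVP it is 19.4 kcal/mol, a shift of +3.4 kcal/mol.

Within the class, over 290 counted steps, shifts run from +3.8 kcal/mol to +7.0 kcal/mol in eight cases of ten, with a median of +5.6 kcal/mol; among those counted, this step lies under that span.

Given a further step of the class, the reaction energy at ωB97M-V/def2-TZVP is estimated as the one at B3LYP-D3(BJ)/def2-SVP plus 5.6 kcal/mol, with a margin of 1.8 kcal/mol (how far that span reaches from its median); it is the shift's spread that the margin measures: how near either level comes to the true value is another matter.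

Applied to this step, the rule turns 16.0 kcal/mol into 21.6 kcal/mol (plus 5.6 kcal/mol), against 19.4 kcal/mol at ωB97M-V/def2-TZVP; the difference, 2.2 kcal/mol, is outside the margin.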